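Which bonds change in the step `C/[N:5]=[CH:9]/[C:3](C1OCCO1)=[C:2](/C)[CH3:6]>>C[NH:5]/[CH:9]=[C:3](/C1OCCO1)[C:2](C)=[CH2:6]`, and between which named atoms? The drawing gives the groups at the reacting atoms: N5 carries a methyl group, C9 carries one hydrogen, C3 carries a cyclic acetal group through the carbon between its two oxygens, and C2 carries two methyl groups, one of which is C6 with H6. The step drawn here, read from left to right, is a [1,5] sigmatropic shift of hydrogen from a methyl group, cis to the imine carbon and facing the lone pair of nitrogen, to the nitrogen of a 1-azadiene, giving a dienamine. The reactant `C/N=C/C(=C(C)C)C1OCCO1` is that azadiene, with N5 double-bonded to C9, C9 single-bonded to C3, and C3 double-bonded to C2. The acetal ring has five members, two oxygens and three carbons. The product `[CH2:6]=[C:2](C)/[C:3](=[CH:9]\[NH:5]C)C1OCCO1` is the dienamine, in which N5 bears the former H6 as well as its methyl group, and C6 is a methylene end with two hydrogens. New on the product side is the bond H6-N5; gone is the bond H6-C6. C6-C2 rises to a double bond, and C3-C9 rises to a double bond. C2-C3 drops to a single bond, and C9-N5 drops to a single bond. One set of geometries, optimised at B3LYP-D3(BJ)/def2-SVP, serves both levels; by reaction energy is meant the difference between the reactant and the product, each at its lowest located minimum; the energies are electronic, in the gas phase. This step's reaction energy reads -0.7 kcal/mol at M06-2X/def2-TZVP and 0.8 kcal/mol at ωB97M-V/def2-TZVP, a shift of +1.5 kcal/mol; the two levels give the reaction energy opposite signs. Over 71 counted steps of this class, the median shift is +1.1 kcal/mol, with eight of ten between +0.7 kcal/mol and +1.4 kcal/mol; among those counted, this step lies over that span. For a further step in this class, add 1.1 kcal/mol to its reaction energy at M06-2X/def2-TZVP to estimate the one at ωB97M-V/def2-TZVP, allowing 0.4 kcal/mol, that span's farthest reach from its median; the margin is on the shift between the two levels alone, not on how accurate either level is. This step by the rule: -0.7 kcal/mol plus 1.1 kcal/mol comes to 0.4 kcal/mol; at ωB97M-V/def2-TZVP the calculation gives 0.8 kcal/mol; the difference, 0.4 kcal/mol, is inside the margin; a step beyond the span's end nearer the median can still lie inside the margin, which is the span's longer side.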